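In `N#C[C:9]#[N+:10][CH-:6][C:7]1=[C:3]([CH3:1])CCC1` the methyl carbon C1 sits on the ring carbon C3, and C3 is double-bonded to the ring carbon C7. The carbocycle of this molecule has five members. C7 carries C6, a formally anionic carbon with one hydrogen, and C6 is joined to the formally cationic N10. N10 is triple-bonded to C9, and C9 bears a cyano group. The chain from the methyl group to the nitrile end thus runs through C1, C3, C7, C6, N10 and C9. The step as drawn is `N#C[C:9]#[N+:10][CH-:6][C:7]1=[C:3]([CH3:1])CCC1>>N#C/[CH:9]=[N:10]/[CH:6]=[C:7]1/CCC[C:3]1=[CH2:1]`. As drawn, from left to right, this step is a [1,6] shift of hydrogen from a methyl group, cis to the dipole on the far carbon of the vinyl group, to the nitrile carbon of a C-vinyl nitrile ylide, giving a 2-azatriene.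

H1-C1 breaks and H1-C9 forms. In the drawing, C9-N10 drops from a triple to a double bond, C1-C3 rises to a double bond, C3-C7 drops to a single bond, and C7-C6 rises to a double bond, which leaves a methylene end on the ring. Several questions are open. How long are the two bonds to H1 at the saddle point? Has one of them come further than the other? Where between reactant and product does the saddle point lie? How high is it, and where does the step end?

The migrating atom starts out with H1-C1 at 1.11 Å at the reactant end of the path. The optimised saddle point has lengths of 1.40 Å for H1-C9 and 1.32 Å for H1-C1 at the transition state, and the new bond settles with H1-C9 at 1.10 Å at the product end of the path. For the measure of progress, by bond order is meant the Wiberg bond order in the IAO basis, by charge the IAO charge, at B3LYP-D3(BJ)/def2-SVP. The saddle point carries H1-C1 with a bond order of 0.51 at the transition state and H1-C9 with a bond order of 0.40. In terms of progress, H1-C1 has made 46% of its change in bond order, and H1-C9 has made 45% of its change in bond order. At the transition state, H1-C1 and H1-C9 are about equally far along, with a synchronicity of 0.98 at the transition state. This is a central transition state.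

What of the bonds along the chain? The saddle point shows C1-C3 with a bond order of 1.27 at the transition state and C3-C7 with a bond order of 1.47. Next along the chain stand C7-C6 with a bond order of 1.28 and C6-N10 with a bond order of 1.45. Along the path the bonds change in one stage.

What charge does the migrating atom carry on its way? The calculation places 0.14 e on H1 at the reactant end of the path and 0.14 e on H1 at the transition state. The carbon at the departure site has -0.39 e on C1 at the reactant end of the path and -0.35 e on C1 at the transition state. The carbon at the arrival site has -0.06 e on C9 at the reactant end of the path and -0.03 e on C9 at the transition state.

Now the height of the saddle point. Unless something else is named, barriers are counted from the minimum at the reactant end of the path and given in electronic energy, in the gas phase, at ωB97M-V/def2-TZVP//B3LYP-D3(BJ)/def2-SVP. The calculation gives a 16.6 kcal/mol barrier above the minimum at the reactant end of the path, in electronic energy at ωB97M-V/def2-TZVP//B3LYP-D3(BJ)/def2-SVP in the gas phase. What does a polar continuum do to this barrier? Here, the barrier, counted from the reactant at its lowest located minimum, rises by 1.7 kcal/mol on the way from the gas phase into the SMD (solvation model based on density) continuum model of acetonitrile, at B3LYP-D3(BJ)/def2-SVP, in electronic energy. And where does the step end? The path closes with a reaction energy that comes to -19.5 kcal/mol between the minima at the two ends of the path, in electronic energy at ωB97M-V/def2-TZVP//B3LYP-D3(BJ)/def2-SVP in the gas phase.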